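For the step `Fc1cccc(COc2ccc(Nc3nc[n:1]c4sc(-c5ccccc5)cc34)cc2Cl)c1.Fc1ccc([CH2:7][Br:8])cc1>>Fc1ccc([CH2:7][n+:1]2cnc(Nc3ccc(OCc4cccc(F)c4)c(Cl)c3)c3cc(-c4ccccc4)sc32)cc1.[Br-:8]`, how high is the barrier, and how long are N1-C7 and C7-Br8 at the transition state?

The forecaster reasoned that two neutral molecules would here become a cation and a bromide anion. It pictured N1 attacking C7 from the rear with its in-plane lone pair. The forecaster thought that only the attraction within the new ion pair would stabilise that separation of charge, and it argued that this would push the barrier up.

Other features should pull the barrier down. The benzylic carbon should stabilise the transition state through overlap with the fluorophenyl ring, and bromide should be a good leaving group. The forecaster expected donation from the anilino nitrogen through the pyrimidine ring to help N1. It thought the large ring system could also spread the growing positive charge. Against all this, the second ring nitrogen should draw electron density away. The forecaster inferred its figure for the barrier from that balance.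

On the lengths, the forecaster reasoned that separating the charges would demand a stretched C7-Br8 before the energy turned over. It expected N1-C7 to be fairly well developed at the transition state but short of the final bond, since the benzylic centre should tolerate a loose arrangement.

Now look at the drawing again. C7 is the methylene carbon of the fluorobenzyl bromide, joined to Br8 and to the fluorophenyl ring, and N1 is a ring nitrogen of the substrate. N1-C7 forms and C7-Br8 breaks.

As drawn, from left to right, this step is a displacement of halide from an alkyl halide by the ring nitrogen of a pyridine-type heteroarene.

The level is a learned one: OrbMol v2, a neural network potential that copies ωB97M-V/def2-TZVPD; only one starting conformer was followed. Unless something else is named, an energy here is an electronic energy from OrbMol v2 in the gas phase and a barrier is counted from the complex of the two partners.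

For this step the calculation finds a barrier that comes to 30.7 kcal/mol. The blind forecast of 22.0 kcal/mol for the barrier lies 8.7 kcal/mol under the calculated value.

Turn to the bond that breaks. The fluorobenzyl bromide carries C7-Br8 at 1.96 Å at the reactant end of the path, and the optimised saddle point has C7-Br8 at 2.60 Å at the transition state. The forecast of 2.50 Å for C7-Br8 is 0.10 Å shorter than the calculated value and counts as a hit.

By bond order is meant the Wiberg bond order from GFN2-xTB, by charge the GFN2-xTB charge, on the potential's geometries. The breaking bond shows a bond order of 0.44 for C7-Br8 at the transition state. Between the two partners, the substrate has given up charge at the transition state, and the fluorobenzyl bromide has taken up charge at the transition state.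

For the bond that forms, the saddle point carries a bond order of 0.36 for N1-C7 at the transition state. The product has N1-C7 at 1.48 Å at the product end of the path, against N1-C7 at 1.93 Å at the transition state. The forecast of 2.05 Å for N1-C7 is 0.12 Å longer than the calculated value and counts as a hit.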